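How much is left of the bond between the carbamate oxygen and the tert-butyl carbon at the transition state of this step? The step as drawn is `O(C)c1ccc(cc1)/N=C1/C(=CC(c2ncccc12)=O)N[C:6]([O:8][C:4](C)(C)[CH3:3])=[O:7]>>c1(OC)ccc(cc1)/N=C1\c2c(nccc2)C(=O)C=C1N[C:6]([OH:7])=[O:8].C[C:4](C)=[CH2:3]`. This is a loss of isobutene from a tert-butyl carbamate.

What has to change? The labels mark one bond that forms and two that break. O7-H3 forms. O8-C4 breaks. C3-H3 breaks. In the reactant H3 sits on C3, a methyl carbon of the tert-butyl group; in the product it sits on O7, the former carbonyl oxygen. C6-O7 becomes a single bond, C6-O8 rises to a double bond, and C4-C3 rises to the double bond of isobutene. C4 carries two further methyl groups beside C3. C6 also carries the nitrogen that joins the carbamate to the ring system, and that nitrogen and the rings keep their drawn bonds on both sides.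

Three things remain open. How stretched is O8-C4 at the saddle point? Does H3 stand nearer to C3 or to O7 there? How far have the new double bonds taken shape?

Any stretching needs a baseline. The optimised structure shows O8-C4 at 1.47 Å at the path's start and C3-H3 at 1.09 Å at the start of the path. Now the saddle point. Its geometry has 1.40 Å for O7-H3 and 2.22 Å for O8-C4 and 1.25 Å for C3-H3 in the transition state. The new bond has its own baseline in O7-H3 at 0.98 Å at the path's product end.

How much bond does each distance carry? Here bond orders are Wiberg's, by GFN2-xTB. The calculation yields a bond order of 0.17 for O8-C4 at the transition state, which answers the opening question, and beside it a bond order of 0.54 for C3-H3. The bond to the incoming hydrogen has a bond order of 0.28 for O7-H3. Around C6 the computed values are a bond order of 1.37 for C6-O7 and a bond order of 1.46 for C6-O8. On the isobutene side stands a bond order of 1.37 for C4-C3.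

How high is this saddle point, and where does the step come out? Here counting starts at the minimum on the reactant side, with gas-phase electronic energy. Behind both geometries and energies stands OrbMol v2, a neural network potential. The potential aims to copy ωB97M-V in def2-TZVPD. A small network taught on like steps at the potential's target DFT level corrected the electronic energies. In the calculation the step has a barrier of 41.8 kcal/mol. On the product side stands an energy change of 12.1 kcal/mol, between the minima at either end, the products staying together as one complex. The barrier comes from one starting conformer. The electronic energies include no zero-point energy, and a hydrogen moves in this step.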